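In the ketene `O=[C:7]=[CH:3]Cl`, C3 bears a chlorine atom and a hydrogen atom and is doubly bonded to C7, which carries the terminal oxygen. In the aldehyde `CC(C)(C)C[CH:1]=[O:4]`, C1 bears a hydrogen atom and a methylene group that leads to a tert-butyl group, and C1 is doubly bonded to O4. The product `CC(C)(C)C[C@@H:1]1[O:4][C:7](=O)[C@H:3]1Cl` is a lactone with a four-membered ring. C3-C1 and C7-O4 form as new bonds, C3-C7 drops to a single bond, and C1-O4 drops to a single bond. The chlorine stays on C3, the alkyl chain stays on C1, and C7 keeps its terminal oxygen.

The forecaster reasoned that C7 was the most electrophilic site and that the lone pair on O4 was the best donor. From this one would expect O4 to attack C7 first, with C7-O4 forming ahead of C3-C1. The forecaster pictured a zwitterion-like arrangement with cationic character on C1 and anionic character on C3. C3-C1 was expected to close later, well after the transition state. A single transition state should lead to the lactone with no intermediate minimum on the path. The forecaster judged the transition state to be central, with one bond nearly made and the other barely begun. The forecaster thought the chlorine on C3 would lower the barrier somewhat by stabilizing the negative charge there, and it expected the gas phase to offer no polar stabilization of the zwitterion-like arrangement.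

The calculation follows the path from the complex of the two partners to the ring. The level is B3LYP-D3(BJ)/def2-SVP in the gas phase and the energies are given in electronic energy, unless something else is named; a barrier is counted from the complex of the two partners. The bond orders are of Wiberg's kind, in the IAO basis. The distances to watch are those of C3-C1 and C7-O4, the two new bonds. The view opens near the reactant end of the stretch in which these bonds change. 1% into the stretch of the path in which the bonds change, the electronic energy at B3LYP-D3(BJ)/def2-SVP in the gas phase stands at 11.6 kcal/mol above the complex of the two partners; C3-C1 is 2.73 Å long (bond order 0.03), C7-O4 is 2.17 Å long (0.12).

Where does the transition state lie? The transition state comes at 27% of the stretch of the path in which the bonds change. The blind forecast that the transition state would be central does not hold: judged by how far the bond changes have come, the transition state is early.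

How high is the climb to that point? It comes out as a 19.0 kcal/mol barrier in electronic energy above the complex of the two partners at B3LYP-D3(BJ)/def2-SVP in the gas phase. Beside it stands a 21.7 kcal/mol barrier in electronic energy above the complex of the two partners at ωB97M-V/def2-TZVP//B3LYP-D3(BJ)/def2-SVP in the gas phase. The blind forecast of 22.0 kcal/mol for the barrier in electronic energy above the complex of the two partners at B3LYP-D3(BJ)/def2-SVP in the gas phase was 3.0 kcal/mol too high.

Do the two new bonds change together or one after the other? The blind forecast that C7-O4 would change before C3-C1 along the path has the numbers leaning its way: the bond orders near the reactant end put C7-O4 ahead, though it does not lead by enough on every measure for a firm call.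

The form of the whole path comes next. The forecast that the path would run in one stage holds: the path has a single stage.

What remains to look at is the ring at the product end of the stretch. 99% into the stretch of the path in which the bonds change, the electronic energy at B3LYP-D3(BJ)/def2-SVP in the gas phase stands at 14.0 kcal/mol below the complex of the two partners; C3-C1 is 1.65 Å long (bond order 0.92), C7-O4 is 1.37 Å long (1.00).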